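`CC(=O)[N-:5]/[N+:2](C)=[N:3]/C.FC(F)(F)[C:7]#[C:9]C(F)(F)F`

Which of the bonds N3-C7, N5-C9, N3-N2 and C7-C9 are made, and which are given up, in `CC(=O)[N-:5]/[N+:2](C)=[N:3]/C.FC(F)(F)[C:7]#[C:9]C(F)(F)F>>CC(=O)[N:5]1[N:2](C)[N:3](C)[C:7](C(F)(F)F)=[C:9]1C(F)(F)F`? As drawn, from left to right, this step is a 1,3-dipolar cycloaddition of an azimine to an alkyne.

N3-C7 and N5-C9 are the two new bonds; neither exists in the reactants. N3-N2 drops to a single bond, and the triple bond C7-C9 becomes a double bond. N2-N5 is drawn as a single bond on both sides of the arrow. Every pair of atoms joined in the reactants stays joined in the product.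

What does the azimine bring to these bonds? `C/[N:3]=[N+:2](\C)[N-:5]C(C)=O` is an open chain of three nitrogen atoms, N5, N2 and N3. The central atom N2 carries a methyl group and a formal positive charge. N5 carries an acetyl group and a formal negative charge, and N3 carries a methyl group and is double-bonded to N2. The molecule is neutral overall, and its two ends differ in their substituents.

What does the alkyne bring? In `FC(F)(F)[C:7]#[C:9]C(F)(F)F`, C7 and C9 are the two carbon atoms of the triple bond, and each carries a trifluoromethyl group. Both ends are the same as drawn, so joining N3 to C9 and N5 to C7 gives the same constitution.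

What is new in the product? `CC(=O)[N:5]1[C:9](C(F)(F)F)=[C:7](C(F)(F)F)[N:3](C)[N:2]1C` contains a five-membered ring of N5, N2, N3, C7 and C9, with three nitrogen atoms in a row and a carbon-carbon double bond. It has no formal charges. N5 now bears the acetyl group and has three single bonds, as do N2 and N3 with their methyl groups, while C7 and C9 keep their trifluoromethyl groups.

Barriers from the complex of the two partners, in electronic energy, in the gas phase, on geometries optimised at B3LYP-D3(BJ)/def2-SVP. A complex of the two molecules lies 10.6 kcal/mol below them at B3LYP-D3(BJ)/def2-SVP, and the saddle point 0.9 kcal/mol below them: counted from the separated molecules the barrier would be negative, so the barriers here count from the complex. The depth of the complex is no sharp number here: in a double-zeta basis close partners borrow each other's basis functions, and that lowers both the complex and the transition state by a few kcal/mol against the separated molecules.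

Between B3LYP-D3(BJ)/def2-SVP and B3LYP-D3(BJ)/def2-TZVP this step's barrier moves by +2.7 kcal/mol: from 9.7 kcal/mol to 12.4 kcal/mol. The class's own record, 304 steps computed alike: a median move of +2.2 kcal/mol, eight of ten from +1.6 kcal/mol to +2.8 kcal/mol: this step lies inside that span. A next step of this class computed alike: its barrier at B3LYP-D3(BJ)/def2-SVP plus the class's median, give or take 0.6 kcal/mol, is what to expect at B3LYP-D3(BJ)/def2-TZVP: it held in eight of ten or more of these steps. For this step too the sum came within the allowance: 11.9 kcal/mol, 0.5 kcal/mol from its barrier at B3LYP-D3(BJ)/def2-TZVP; taken as it is, the barrier at B3LYP-D3(BJ)/def2-SVP misses that at B3LYP-D3(BJ)/def2-TZVP by 2.7 kcal/mol; this step is itself among the 304 steps counted.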